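We start from the reaction as drawn: `C[C:1](C)=[NH:2].[OH:5][CH2:7][CH:8]=[O:3]>>C[C:1]1(C)[NH:2][CH:8]1[OH:3].[O:5]=[CH2:7]`. Which carbon of the hydroxy aldehyde, the carbonyl carbon or the methylene carbon beside it, turns toward negative charge on the way to the saddle point?

On the left stand an imine with two methyl groups and a hydroxy aldehyde; on the right, a three-membered ring of two carbons and one nitrogen that carries a hydroxyl group, next to formaldehyde. The bonds that form are O3-H5, C1-C8 and N2-C8; the bonds that break are O5-H5 and C7-C8. For the names of the two molecules, partner A is `[O:3]=[CH:8][CH2:7][OH:5]`, which bears O3, O5, H5, C7 and C8, and partner B is `C[C:1](C)=[NH:2]`, which bears C1 and N2. In the calculation at either end of the path the molecules lie side by side in one complex.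

Atom by atom, the IAO charge, at B3LYP-D3(BJ)/def2-SVP, in e at the reactant end of the path, then at the transition state, then at the product end: H5 0.34, 0.34, 0.34; O5 -0.53, -0.52, -0.35; C7 -0.07, 0.06, 0.15; C8 0.26, 0.08, 0.16; C1 0.21, 0.24, 0.12; N2 -0.46, -0.36, -0.48; O3 -0.39, -0.51, -0.53.

C8 is the aldehyde carbon of the drawing, bonded to the carbonyl oxygen O3 and to the methylene carbon; in the product it is the ring carbon that carries the hydroxyl group. For this atom our question finds its reply: the largest shift toward negative charge among the named atoms on the way to the transition state is C8's: 0.18 e. C7 is the methylene carbon next to it, which carries the hydroxyl oxygen O5 and is the carbon of formaldehyde on the right, and among the named atoms C7 has become more positive by 0.13 e on the way to the transition state, more than any other.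

Bond by bond, the Wiberg order (IAO basis, at B3LYP-D3(BJ)/def2-SVP) at these three places: O3-H5 0.04, 0.71, 0.79; C1-C8 0.00, 0.40, 0.95; N2-C8 0.00, 0.86, 0.94; O5-H5 0.82, 0.14, 0.07; C7-C8 1.00, 0.43, 0.00; C7-O5 1.01, 1.52, 1.96; C8-O3 1.89, 1.10, 1.02; C1-N2 1.92, 1.17, 0.93.

N2-C8 joins the imine nitrogen to the former aldehyde carbon, and C1-C8 joins the imine carbon, the one with the two methyl groups, to that same carbon. By the computed orders, at the transition state N2-C8, which forms, has gone through 92% of its change in bond order, the most among the bonds that form or break, and C1-C8, which forms, through 42%, the least.

The hydroxy aldehyde holds both breaking bonds, O5-H5 and C7-C8, while the imine keeps all its atoms joined. For the two molecules taken apart at the saddle point, to reach its shape at the transition state partner A needs 87.0 kcal/mol of electronic energy and partner B 11.9 kcal/mol at B3LYP-D3(BJ)/def2-SVP in the gas phase: the larger part of the distortion is partner A's. Beside that cost the calculation sets an electronic interaction energy of -44.7 kcal/mol between the two distorted partners at the transition state at B3LYP-D3(BJ)/def2-SVP in the gas phase. We hold the aldehyde carbon and the methylene carbon against the bonds to the imine: N2-C8 and C1-C8 meet at C8; neither N2-C8 nor C1-C8 ends at C7.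

For the whole step, with the hydrogen H5 passing between the two oxygens and formaldehyde leaving the ring carbon, we arrive at a 64.5 kcal/mol barrier in electronic energy above the separated molecules at ωB97M-V/def2-TZVP//B3LYP-D3(BJ)/def2-SVP in the gas phase.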